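`C[C:8](C)=[O+:7][O-:2].COC(=O)CCC[SH:3]`

Two methyl groups sit on C8 of the carbonyl oxide, and a chain of three methylene groups capped by an ester group sits on S3 of the thiol, in the reaction as drawn, `C[C:8](C)=[O+:7][O-:2].COC(=O)CCC[SH:3]>>COC(=O)CCC[S:3][C:8](C)(C)[O:7][OH:2]`. The step drawn here, read from left to right, is an addition of the S-H bond of a single thiol molecule across a carbonyl oxide, computed in the gas phase. The reactant side holds two molecules. In the first, a double bond joins C8 to O7, O7 bears a formal positive charge, and its neighbour O2 bears a formal negative charge. In the second, H3 stands on S3 as the hydrogen of the thiol group. The product side holds one molecule. Read along it from the ester group, the chain runs through S3 to C8, then O7, O2 and H3. C8-S3 is the new bond between the two molecules, linking the sulfur of the thiol to the carbon of the carbonyl oxide. O2-H3 forms in the same step, placing H3 on the terminal oxygen, and S3-H3 breaks. C8-O7 drops to a single bond. O7 and O2 are neutral as drawn on the product side. There, C8 carries four single bonds, and S3 carries two single bonds and bears no hydrogen.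

Throughout this class two molecules become one; energies, geometries and harmonic frequencies alike come from B3LYP-D3(BJ)/def2-SVP, gas phase; the two reaction energies told here are taken between the separate, relaxed molecules of the two sides, as the product side's energy less the reactant side's; free energies are for ideal gases at 298.15 K, each species at 1 atm; the entropy term of a correction is minus that temperature times the change of entropy, so a loss of entropy gives it a plus sign. In electronic energy the reaction energy is -42.5 kcal/mol, in free energy -24.5 kcal/mol: this step's correction comes to +18.0 kcal/mol. Two molecules end as one, so free motion has turned into vibration: the entropy term alone comes to +14.1 kcal/mol; the remaining +3.9 kcal/mol of the correction comes from zero-point energy and thermal enthalpy. Class aside, over 30,148 computed steps in which two molecules become one, none larger than 28 non-hydrogen atoms, the correction has a median of +18.1 kcal/mol, and four in five lie between +16.0 kcal/mol and +19.8 kcal/mol; for a similar step of a class not counted here the rule by the count of molecules says: add 18.1 kcal/mol to its electronic reaction energy; margin 2.1 kcal/mol. That count is mostly of cycloadditions, though, and a whole class of any kind can lie outside its margin, often at about 15 kcal/mol. In this one class 92 steps are counted: median correction +17.8 kcal/mol, four fifths of them between +17.0 kcal/mol and +19.1 kcal/mol; this step lies inside that range. On a further step of the class the estimate of the reaction energy in free energy is its electronic reaction energy plus 17.8 kcal/mol, with a margin of 1.3 kcal/mol (how far that range reaches from its median: at least four in five of the counted steps stay within that margin); it is the correction's spread that the margin measures: how accurate the reaction energy is at this level is another matter. Here the rule by the count of molecules yields -24.4 kcal/mol and the calculation -24.5 kcal/mol: a gap of 0.1 kcal/mol, inside that rule's margin of 2.1 kcal/mol. The class's rule yields -42.5 kcal/mol plus 17.8 kcal/mol, that is -24.7 kcal/mol, and leaves 0.2 kcal/mol to the computed -24.5 kcal/mol: inside the class's margin of 1.3 kcal/mol; of the two the rule by the count of molecules lands nearer.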